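Start with what sits at the reacting atoms in the drawing: `C[C:9]1(/[CH:3]=[N:4]/N)C[C:7]1=O>>C[C:9]1=[CH:3][N:4](N)[C:7](=O)C1`. Steps of two public data sets, computed anew, with the same pattern of forming, breaking and order-changing bonds between the same elements make up its class.

The reactant `C[C:9]1(/[CH:3]=[N:4]/N)C[C:7]1=O` is a cyclopropanone that carries a hydrazone side chain. Its three-membered ring is made of C9, C7 and an unlabelled methylene carbon. C7 is the ring carbonyl carbon: it is bonded to C9, to that methylene and, by a double bond, to its oxygen. C9 is a quaternary carbon with a methyl group, its two ring bonds and the side chain. That side chain starts at C3, a carbon with one hydrogen, bonded to C9 and doubly bonded to N4. N4 carries an amino group, and the nitrogen of that group is outside the bonds that change. One molecule goes in and one comes out, and the two are isomers.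

Four bonds change in this step. The N4-C7 bond forms and the C7-C9 bond breaks, which opens the three-membered ring at the carbonyl carbon. C9-C3 rises to a double bond, and N4-C3 drops to a single bond.

The product `C[C:9]1=[CH:3][N:4](N)[C:7](=O)C1` is a five-membered lactam, and its ring is new: N4, C3, C9, the methylene carbon and C7. N4 is now an amide nitrogen that bears the amino group and is bonded to C3 and C7. C7 keeps its oxygen as the lactam carbonyl, with the methylene as its other carbon neighbour. C3 and C9 are the two ends of the ring double bond, with the hydrogen on C3 and the methyl group on C9.

Electronic energies in the gas phase, barriers from the minimum at the reactant end of the path; both levels on geometries from B3LYP-D3(BJ)/def2-SVP. The barrier of this step: 26.8 kcal/mol at M06-2X/def2-TZVP; 25.6 kcal/mol at ωB97M-V/def2-TZVP; the move, -1.2 kcal/mol. Of its class 282 steps are computed alike: for them that move has a median of -0.1 kcal/mol, and eight of ten lie between -0.8 kcal/mol and +1.0 kcal/mol: this step lies under the lower end of that span. The class's median move, -0.1 kcal/mol, is small: what counts on a next step of this class computed alike is the allowance: the barrier at M06-2X/def2-TZVP with the median added came within 1.1 kcal/mol of the barrier at ωB97M-V/def2-TZVP in eight of ten or more of these steps. For this step too the sum came within the allowance: 26.7 kcal/mol, 1.1 kcal/mol from its barrier at ωB97M-V/def2-TZVP; that allowance is the span's longer side: a step can lie beyond the nearer end of the span and within the allowance; taken as it is, the barrier at M06-2X/def2-TZVP misses that at ωB97M-V/def2-TZVP by 1.2 kcal/mol; this step is one of the 282 steps counted.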